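The structures as drawn carry a substituent on each carbon that is to gain a new bond. In `CO/[CH:5]=[CH:7]/[CH:4]=[CH:9]/C` a methoxy group stands on C5 and a methyl group on C9, the two ends of the diene that runs through C5, C7, C4 and C9. In `C/[CH:8]=[CH:1]/[N+](=O)[O-]` a methyl group stands on C8 and a nitro group on C1, the two carbons of the alkene. On the way to `CO[C@@H:5]1[CH:7]=[CH:4][C@H:9](C)[C@@H:1]([N+](=O)[O-])[C@@H:8]1C`, the new bonds C9-C1 and C5-C8 form and close a ring of six carbons. C4-C7 rises to a double bond, while C9-C4, C7-C5 and C1-C8 each drop to a single bond. At the saddle point the reacting atoms form a ring of six atoms, and its shape is exo.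

The saddle point and the minima on both sides were optimised at B3LYP-D3(BJ)/def2-SVP, and every other level discussed here is a single point on those geometries. This leaves three open questions. How high is the barrier at the level of the optimisation? What does each single point give? How far does each of them stand from the first number?

Barriers are counted from the separated molecules; unless something else is named they are given in electronic energy, in the gas phase, at B3LYP-D3(BJ)/def2-SVP. For this step the calculation arrives at a barrier of 8.3 kcal/mol in electronic energy above the separated molecules at B3LYP-D3(BJ)/def2-SVP in the gas phase.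

Two single points change the basis set alone. The first yields a barrier of 8.3 kcal/mol in electronic energy above the separated molecules at B3LYP-D3(BJ)/6-31G(d)//B3LYP-D3(BJ)/def2-SVP in the gas phase. The second yields a barrier of 13.6 kcal/mol in electronic energy above the separated molecules at B3LYP-D3(BJ)/def2-TZVP//B3LYP-D3(BJ)/def2-SVP in the gas phase. Three further single points remain. The first of these keeps the basis set of the optimisation and comes to a barrier of 20.6 kcal/mol in electronic energy above the separated molecules at B3LYP/def2-SVP//B3LYP-D3(BJ)/def2-SVP in the gas phase. The next comes to a barrier of 12.1 kcal/mol in electronic energy above the separated molecules at M06-2X/6-311+G(d,p)//B3LYP-D3(BJ)/def2-SVP in the gas phase. The third comes to a barrier of 15.9 kcal/mol in electronic energy above the separated molecules at ωB97M-V/def2-TZVP//B3LYP-D3(BJ)/def2-SVP in the gas phase.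

The two ends of the step are treated in the same sequence. The level of the optimisation yields a reaction energy of -40.2 kcal/mol in electronic energy between the separate, relaxed molecules of the two sides at B3LYP-D3(BJ)/def2-SVP in the gas phase. The two basis-set changes yield a reaction energy of -40.0 kcal/mol in electronic energy between the separate, relaxed molecules of the two sides at B3LYP-D3(BJ)/6-31G(d)//B3LYP-D3(BJ)/def2-SVP in the gas phase and a reaction energy of -32.6 kcal/mol in electronic energy between the separate, relaxed molecules of the two sides at B3LYP-D3(BJ)/def2-TZVP//B3LYP-D3(BJ)/def2-SVP in the gas phase. The three further single points yield a reaction energy of -29.2 kcal/mol in electronic energy between the separate, relaxed molecules of the two sides at B3LYP/def2-SVP//B3LYP-D3(BJ)/def2-SVP in the gas phase, then a reaction energy of -44.6 kcal/mol in electronic energy between the separate, relaxed molecules of the two sides at M06-2X/6-311+G(d,p)//B3LYP-D3(BJ)/def2-SVP in the gas phase, and finally a reaction energy of -43.9 kcal/mol in electronic energy between the separate, relaxed molecules of the two sides at ωB97M-V/def2-TZVP//B3LYP-D3(BJ)/def2-SVP in the gas phase.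

Now the shifts of the barrier, in the same order of levels, beginning with the two basis-set changes. For the first of them, in electronic energy in the gas phase, the change from B3LYP-D3(BJ)/def2-SVP to B3LYP-D3(BJ)/6-31G(d)//B3LYP-D3(BJ)/def2-SVP moves the barrier, counted from the separated molecules, by 0.0 kcal/mol, which counts as about the same. For the second, in electronic energy in the gas phase, the change from B3LYP-D3(BJ)/def2-SVP to B3LYP-D3(BJ)/def2-TZVP//B3LYP-D3(BJ)/def2-SVP raises the barrier, counted from the separated molecules, by 5.2 kcal/mol. The three further single points close the account. In the first case, in electronic energy in the gas phase, the change from B3LYP-D3(BJ)/def2-SVP to B3LYP/def2-SVP//B3LYP-D3(BJ)/def2-SVP raises the barrier, counted from the separated molecules, by 12.3 kcal/mol. In the next, in electronic energy in the gas phase, the change from B3LYP-D3(BJ)/def2-SVP to M06-2X/6-311+G(d,p)//B3LYP-D3(BJ)/def2-SVP raises the barrier, counted from the separated molecules, by 3.8 kcal/mol. In the third, in electronic energy in the gas phase, the change from B3LYP-D3(BJ)/def2-SVP to ωB97M-V/def2-TZVP//B3LYP-D3(BJ)/def2-SVP raises the barrier, counted from the separated molecules, by 7.5 kcal/mol.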